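Look at the drawings with me before any number appears. You have the three-atom partner `[CH:2]#[N+:6][CH2-:3]` and an alkene, either `COC(=O)[CH:7]=[C:1](C)C` or `C[C:1](C)=[CH:7]C=O`. C1 of the alkene carries two methyl groups, and C7 carries one hydrogen and the group we vary: methoxycarbonyl in one member, formyl in the other. On the three-atom side, C3 is the methylene end and C2 is the carbon at the other terminus. Which bonds change as drawn? C2-C1 forms, C3-C7 forms, C2-N6 drops to a double bond, and C1-C7 drops to a single bond. The products, `COC(=O)[C@@H:7]1[CH2:3][N:6]=[CH:2][C:1]1(C)C` and `C[C:1]1(C)[CH:2]=[N:6][CH2:3][C@@H:7]1C=O`, each hold a five-membered ring. And where does the change sit? It sits directly on C7, an atom that gains a bond.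

What might you forecast from these drawings alone? The forecaster reasoned that the two methyl groups on C1 should cancel in the comparison. It reasoned that the pull of the carbonyl on the double bond should then set the barrier. The forecaster argued that the ester oxygen would feed electron density into its carbonyl and blunt that pull. The forecaster thought that a formyl group would pull harder for lack of such an oxygen. The forecaster expected the formyl member to have the lower barrier and put a figure on the gap.

The level is ωB97M-V/def2-TZVP//B3LYP-D3(BJ)/def2-SVP in the gas phase and the energies are given in electronic energy, unless something else is named; a barrier is counted from the separated molecules. The blind forecast that the formyl member would have the lower barrier holds: the barrier in electronic energy above the separated molecules at ωB97M-V/def2-TZVP//B3LYP-D3(BJ)/def2-SVP in the gas phase for the methoxycarbonyl member, 5.1 kcal/mol, is higher than that for the formyl member, 3.2 kcal/mol. The size of the gap is the other matter: the blind forecast of 2.5 kcal/mol for the gap by which the formyl member would lie below the other, both barriers taken in electronic energy above the separated molecules at ωB97M-V/def2-TZVP//B3LYP-D3(BJ)/def2-SVP in the gas phase, came out 0.6 kcal/mol too large, which counts as a hit. Between the two members directly, the barrier in electronic energy above the separated molecules at ωB97M-V/def2-TZVP//B3LYP-D3(BJ)/def2-SVP in the gas phase of the formyl member lies 1.9 kcal/mol below that of the methoxycarbonyl member.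

Now, what do the two transition states look like? One convention comes in here: by bond order is meant the Wiberg bond order in the IAO basis, at B3LYP-D3(BJ)/def2-SVP. The varied group stands on C7. The next bond to ask about is C3-C7. Computed for both members, C3-C7 at the transition state of the methoxycarbonyl member, 2.65 Å, is shorter than that bond at the transition state of the formyl member, 2.79 Å.

Then turn to the other new bond, and take each member on its own. In the ester member's structure, C2-C1 at the transition state of the methoxycarbonyl member, 2.26 Å, is shorter than C3-C7, 2.65 Å. The aldehyde member's structure has its own pair: C2-C1 at the transition state of the formyl member, 2.23 Å, is shorter than C3-C7, 2.79 Å. At the transition state of the formyl member, C3-C7 is less advanced than C2-C1.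

How evenly do the two bonds change? The two members are about the same in the share of its change in bond order that C2-C1 has made and the share of its change in bond order that C3-C7 has made, all at the transition state. And where on the path do these structures stand? The transition state is early in both members.

Where does the step end? In the calculation, the reaction energy in electronic energy between the separate, relaxed molecules of the two sides at ωB97M-V/def2-TZVP//B3LYP-D3(BJ)/def2-SVP in the gas phase for the methoxycarbonyl member, -73.3 kcal/mol, is lower than that for the formyl member, -71.5 kcal/mol. Now look at the second pair of barriers: the barrier in electronic energy above the separated molecules at B3LYP-D3(BJ)/def2-SVP in the gas phase for the formyl member, 0.6 kcal/mol, is lower than that for the methoxycarbonyl member, 2.7 kcal/mol.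

And the distance at the transition state: does C3-C7 go along with the barrier here?

In this pair the lower barrier in electronic energy above the separated molecules at ωB97M-V/def2-TZVP//B3LYP-D3(BJ)/def2-SVP in the gas phase goes with the longer C3-C7 distance at the transition state.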